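`O=[C:4]=[CH:3]Cl.CC(C)OC[CH:5]=[O:9]`

Two new bonds have to be made: C3-C5 forms, and C4-O9 forms. C3-C4 drops to a single bond. C5-O9 drops to a single bond as well. Let us write the partners on the board, `O=[C:4]=[CH:3]Cl` and `CC(C)OC[CH:5]=[O:9]`. In the ketene, C4 carries the oxygen and C3 carries the chlorine and a hydrogen. In the aldehyde, C5 is the carbonyl carbon and O9 its oxygen, and C5 also carries the methylene group with the isopropoxy group on it. The product is `CC(C)OC[C@@H]1OC(=O)[C@@H]1Cl`, and it has a four-membered ring.

We take the saddle point of this step and the minima on both sides as they were optimised at B3LYP-D3(BJ)/def2-SVP in the gas phase. Every other level we look at today is a single point on those structures. So we have two questions on the board. How high is the barrier at the level of the optimisation? And how far does the number differ from one level to the next?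

We need a convention for the energies: the level is B3LYP-D3(BJ)/def2-SVP in the gas phase and the energies are given in electronic energy, unless something else is named; a barrier is counted from the separated molecules. The step has a barrier of 17.1 kcal/mol in electronic energy above the separated molecules at B3LYP-D3(BJ)/def2-SVP in the gas phase. Going all the way to the ring, the calculation finds a -39.8 kcal/mol reaction energy in electronic energy between the separate, relaxed molecules of the two sides at B3LYP-D3(BJ)/def2-SVP in the gas phase.

Now we strike out the dispersion term and keep the basis set, and that brings us to B3LYP/def2-SVP. Here the step has a barrier of 22.4 kcal/mol in electronic energy above the separated molecules at B3LYP/def2-SVP//B3LYP-D3(BJ)/def2-SVP in the gas phase. The reaction comes out with a -34.6 kcal/mol reaction energy in electronic energy between the separate, relaxed molecules of the two sides at B3LYP/def2-SVP//B3LYP-D3(BJ)/def2-SVP in the gas phase. What does the dispersion term do to the barrier? At B3LYP-D3(BJ)/def2-SVP, in electronic energy, the D3(BJ) dispersion term lowers the barrier, counted from the separated molecules, by 5.3 kcal/mol.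

Next we write down another basis set, at B3LYP/6-31G(d). This single point gives a barrier of 22.7 kcal/mol in electronic energy above the separated molecules at B3LYP/6-31G(d)//B3LYP-D3(BJ)/def2-SVP in the gas phase. For the whole reaction we have a -34.8 kcal/mol reaction energy in electronic energy between the separate, relaxed molecules of the two sides at B3LYP/6-31G(d)//B3LYP-D3(BJ)/def2-SVP in the gas phase. What is the shift from the level of the optimisation? Going from B3LYP-D3(BJ)/def2-SVP to B3LYP/6-31G(d)//B3LYP-D3(BJ)/def2-SVP, in electronic energy in the gas phase, raises the barrier, counted from the separated molecules, by 5.7 kcal/mol.

One name remains on our list, and it changes both parts of the level. The step now has a barrier of 24.7 kcal/mol in electronic energy above the separated molecules at ωB97X-D/6-311+G(d,p)//B3LYP-D3(BJ)/def2-SVP in the gas phase. The reaction comes out with a -39.1 kcal/mol reaction energy in electronic energy between the separate, relaxed molecules of the two sides at ωB97X-D/6-311+G(d,p)//B3LYP-D3(BJ)/def2-SVP in the gas phase. And the shift this time? Going from B3LYP-D3(BJ)/def2-SVP to ωB97X-D/6-311+G(d,p)//B3LYP-D3(BJ)/def2-SVP, in electronic energy in the gas phase, raises the barrier, counted from the separated molecules, by 7.6 kcal/mol.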